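Start with the groups, as drawn in `C[C:9]#[N+:3][CH2-:6].CC(C)[C:7]#[CH:5]>>CC(C)[C:7]1=[CH:5][C:9](C)=[N:3][CH2:6]1`. C9 carries a methyl group and sits next to N3, which bears a formal positive charge. C6, at the far end, is a methylene end with a formal negative charge. On the alkyne, C7 carries the isopropyl group and C5 carries a hydrogen. What has to happen? C9-C5 forms and C6-C7 forms. The product `CC1=NCC(C(C)C)=C1` holds a five-membered ring.

As drawn, from left to right, this step is a 1,3-dipolar cycloaddition of a nitrile ylide to an alkyne.

How high should the barrier be? The forecaster reasoned that this dipole should react readily with a simple alkyne. It expected a penalty here because C6, which it took for the nucleophilic end (probably wrongly, as in such a nitrile ylide that is usually the nitrile carbon, C9), would have to attack the substituted carbon C7. And the energy of the whole step? The forecaster reasoned that pi bonds would be traded for sigma bonds and that the charge separation of the ylide would vanish, so it expected the step to run downhill.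

Now to the calculation. What follows is electronic energy at ωB97M-V/def2-TZVP on geometries from B3LYP-D3(BJ)/def2-SVP in the gas phase, with each barrier counted from the separated molecules, wherever nothing else is named. How high is the climb, then? The calculation gives a barrier of 9.5 kcal/mol at ωB97M-V/def2-TZVP//B3LYP-D3(BJ)/def2-SVP in the gas phase, in electronic energy, above the separated molecules. The blind forecast of 10.0 kcal/mol for the barrier in electronic energy above the separated molecules at ωB97M-V/def2-TZVP//B3LYP-D3(BJ)/def2-SVP in the gas phase proved 0.5 kcal/mol too high, which counts as a hit.

From where do you count, though? The two partners also form a complex at the reactant end of the path. Move your zero to that minimum and you get a barrier of 12.8 kcal/mol at ωB97M-V/def2-TZVP//B3LYP-D3(BJ)/def2-SVP in the gas phase, in electronic energy, above the complex of the two partners. Go back to the method of the geometries for the distance between the two zeros. Counted from the complex of the two partners the barrier in electronic energy at B3LYP-D3(BJ)/def2-SVP in the gas phase is 4.0 kcal/mol higher than counted from the separated molecules. Keep basis-set superposition in mind: with a double-zeta basis, partners that sit close use each other's basis functions, so the complex and the saddle point both come out a few kcal/mol too low relative to the separated molecules.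

Now hold the structures fixed and change the method. Side by side, level after level on the same structures (the saddle point and the minima on both sides, from B3LYP-D3(BJ)/def2-SVP), the barrier in electronic energy above the separated molecules in the gas phase reads 6.9 kcal/mol at B3LYP-D3(BJ)/def2-SVP, 5.6 kcal/mol at B3LYP-D3(BJ)/6-31G(d), 9.1 kcal/mol at M06-2X/6-311+G(d,p), 6.0 kcal/mol at PBE0-D3(BJ)/def2-SVP and 9.5 kcal/mol at ωB97M-V/def2-TZVP. Keep the functional and change the basis set: set against B3LYP-D3(BJ)/def2-SVP, B3LYP-D3(BJ)/6-31G(d)//B3LYP-D3(BJ)/def2-SVP lowers the barrier, counted from the separated molecules, by 1.3 kcal/mol; both barriers are in electronic energy in the gas phase. Change functional and basis set at once: set against B3LYP-D3(BJ)/def2-SVP, M06-2X/6-311+G(d,p)//B3LYP-D3(BJ)/def2-SVP raises the barrier, counted from the separated molecules, by 2.2 kcal/mol; both barriers are in electronic energy in the gas phase. Change the functional alone: set against B3LYP-D3(BJ)/def2-SVP, PBE0-D3(BJ)/def2-SVP//B3LYP-D3(BJ)/def2-SVP moves the barrier, counted from the separated molecules, by 0.9 kcal/mol: the two values count as about the same; both barriers are in electronic energy in the gas phase.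

What happens once you surround the molecules with a continuum? The barrier, counted from the separated molecules, rises by 1.6 kcal/mol on the way from the gas phase into a conductor-like polarizable continuum model of acetonitrile, at B3LYP-D3(BJ)/def2-SVP, in electronic energy. The other model of that solvent comes next: the barrier, counted from the separated molecules, rises by 1.6 kcal/mol on the way from the gas phase into the SMD (solvation model based on density) continuum model of acetonitrile, at B3LYP-D3(BJ)/def2-SVP, in electronic energy. Then you turn to the second solvent: the barrier, counted from the separated molecules, moves by 0.9 kcal/mol on the way from the gas phase into a conductor-like polarizable continuum model of toluene, at B3LYP-D3(BJ)/def2-SVP, in electronic energy: the two values count as about the same. Its other model completes the set: the barrier, counted from the separated molecules, rises by 1.3 kcal/mol on the way from the gas phase into the SMD (solvation model based on density) continuum model of toluene, at B3LYP-D3(BJ)/def2-SVP, in electronic energy.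

Where does the step lead? The step has a reaction energy of -96.6 kcal/mol at ωB97M-V/def2-TZVP//B3LYP-D3(BJ)/def2-SVP in the gas phase, in electronic energy, between the separate, relaxed molecules of the two sides. The blind forecast of -68.0 kcal/mol for the reaction energy in electronic energy between the separate, relaxed molecules of the two sides at ωB97M-V/def2-TZVP//B3LYP-D3(BJ)/def2-SVP in the gas phase proved 28.6 kcal/mol too high. The path has a reaction energy of -93.4 kcal/mol at ωB97M-V/def2-TZVP//B3LYP-D3(BJ)/def2-SVP in the gas phase, in electronic energy, between the minima at the two ends of the path. The geometry method gives a reaction energy of -89.2 kcal/mol at B3LYP-D3(BJ)/def2-SVP in the gas phase, in electronic energy, between the minima at the two ends of the path.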